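Bonds to make and break come straight off the drawing `CC(C)(C)[S@@:2](=[O:3])[S:8][CH2:5]c1ccccc1F>>CC(C)(C)[S:2][OH:3].Fc1ccccc1[CH:5]=[S:8]`: H5-O3 is new on the product side, while H5-C5 and S8-S2 are gone. As drawn, from left to right, this step is a syn elimination of a thiosulfinate over five centres, giving a thiocarbonyl compound and a sulfenic acid.

On the left stands one molecule, `CC(C)(C)[S@@:2](=[O:3])[S:8][CH2:5]c1ccccc1F`. Its S2 carries three partners: O3, drawn with a double bond, S8, and a carbon bearing three methyl groups. The drawing also gives S2 a fixed configuration, as a stereocentre. S8 links S2 to C5, a methylene carbon that holds H5, a second hydrogen and a benzene ring. That ring has a fluorine on the position next to C5. On the right stand two molecules. The sulfenic acid `CC(C)(C)[S:2][OH:3]` has the carbon with three methyl groups on S2, and S2 is joined to O3, which now bears the former H5. The thiocarbonyl compound `Fc1ccccc1[CH:5]=[S:8]` has C5 joined to S8, with one hydrogen and the fluorinated ring on C5. H5 passes from C5 to O3. C5-S8 rises to a double bond, and S2-O3 drops to a single bond. At the transition state the reacting atoms H5, O3, S2, S8 and C5 form a ring of five atoms.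

All energies are electronic energies in the gas phase; the two levels differ in how the energy is computed, not in the structures: the geometries are those of B3LYP-D3(BJ)/def2-SVP; each reaction energy is taken between the separate, relaxed molecules of the two sides. From M06-2X/def2-TZVP to ωB97M-V/def2-TZVP this step's reaction energy goes from 16.9 kcal/mol to 19.0 kcal/mol; the shift is +2.1 kcal/mol. Within the class, over 96 counted steps, the median shift is +1.5 kcal/mol, with eight of ten between +0.9 kcal/mol and +2.0 kcal/mol; this step is among those counted and lies over that span. Given a further step of the class, the reaction energy at ωB97M-V/def2-TZVP is estimated as the one at M06-2X/def2-TZVP plus 1.5 kcal/mol, with a margin of 0.6 kcal/mol, that span's farthest reach from its median; what the margin covers is the shift's spread among the counted steps, not the error of either level. Worked on this step, 16.9 kcal/mol plus 1.5 kcal/mol makes 18.4 kcal/mol, where ωB97M-V/def2-TZVP gives 19.0 kcal/mol; the difference, 0.6 kcal/mol, is inside the margin; the rule aside, 2.1 kcal/mol separates the value at M06-2X/def2-TZVP from the value at ωB97M-V/def2-TZVP; a step beyond the span's end nearer the median can still lie inside the margin, which is the span's longer side.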